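The diene `C/[CH:1]=[CH:5]\[CH:8]=[CH2:6]` carries a methyl group on its terminus C1, while its other terminus, C6, is a bare methylene end. The aldehyde `CC(=O)OC[CH:3]=[O:2]` has its carbonyl carbon C3 bonded to an acetoxymethyl group and doubly bonded to O2. These two partners can join in two ways. The meta paths make C6-C3 and C1-O2: `C/[CH:1]=[CH:5]\[CH:8]=[CH2:6].CC(=O)OC[CH:3]=[O:2]>>CC(=O)OC[C@@H:3]1[CH2:6][CH:8]=[CH:5][C@H:1](C)[O:2]1`. The ortho paths make C1-C3 and C6-O2: `C/[CH:1]=[CH:5]\[CH:8]=[CH2:6].CC(=O)OC[CH:3]=[O:2]>>CC(=O)OC[C@@H:3]1[C@@H:1](C)[CH:5]=[CH:8][CH2:6][O:2]1`. Either way C3-O2 drops to a single bond, C1-C5 drops to a single bond, C6-C8 drops to a single bond, and C5-C8 rises to a double bond. Each pairing comes in an endo and an exo form, named by the place of the acetoxymethyl group. That makes four paths with four products: exo meta gives `CC(=O)OC[C@@H]1CC=C[C@H](C)O1`, endo ortho gives `CC(=O)OC[C@H]1OCC=C[C@@H]1C`, endo meta gives `CC(=O)OC[C@H]1CC=C[C@H](C)O1`, and exo ortho gives `CC(=O)OC[C@@H]1OCC=C[C@@H]1C`.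

From the structures one would expect the methyl group on C1 to shift the largest frontier-orbital coefficient of the diene onto C6. C3 should carry the largest coefficient of the aldehyde. The forecaster reasoned that C6-C3 would then be the best orbital match. It reasoned that making the carbon-carbon bond at C1 would cost much more than making it at the bare C6, and that bringing only O2 to C1 would be comparatively cheap. The forecaster expected that both ortho paths would lie well above both meta paths. The forecaster argued that an endo acetoxymethyl group would offer no orbital attraction, and that the exo form would lie below the endo form in each pairing.

The setting, unless another is named: electronic energy, ωB97M-V/def2-TZVP//B3LYP-D3(BJ)/def2-SVP, the gas phase, with a barrier measured from the separated molecules. The blind forecast that the barriers would rise in the order the exo meta path, the endo meta path, the exo ortho path and the endo ortho path does not hold: in rising order of the barrier in electronic energy above the separated molecules at ωB97M-V/def2-TZVP//B3LYP-D3(BJ)/def2-SVP in the gas phase: the endo meta path, 26.1 kcal/mol; the endo ortho path, 27.4 kcal/mol; the exo meta path, 28.6 kcal/mol; the exo ortho path, 30.1 kcal/mol.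

In the calculation, the endo meta path is favoured over the endo ortho path, of the paths computed. In numbers, the barrier in electronic energy above the separated molecules at ωB97M-V/def2-TZVP//B3LYP-D3(BJ)/def2-SVP in the gas phase of the endo ortho path lies 1.3 kcal/mol above that of the endo meta path. For the exo forms, the barrier in electronic energy above the separated molecules at ωB97M-V/def2-TZVP//B3LYP-D3(BJ)/def2-SVP in the gas phase of the exo meta path lies 2.5 kcal/mol above that of the endo meta path. The barrier in electronic energy above the separated molecules at ωB97M-V/def2-TZVP//B3LYP-D3(BJ)/def2-SVP in the gas phase of the exo ortho path lies 4.0 kcal/mol above that of the endo meta path.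

The transition states come next. At all four of them the reacting atoms form a ring of six atoms. The bond orders are of Wiberg's kind, in the IAO basis, at B3LYP-D3(BJ)/def2-SVP.

Starting with the exo form of the meta pairing, the optimised structure has lengths of 2.10 Å for C6-C3 and 2.07 Å for C1-O2 at the transition state of the exo meta path and a synchronicity of 0.85 at the transition state of the exo meta path. The two forming bonds have made 39% of their change in bond order on average at the transition state of the exo meta path, and the transition state of the exo meta path is early.

The ortho pairing in its endo form has lengths of 2.05 Å for C1-C3 and 2.04 Å for C6-O2 at the transition state of the endo ortho path and a synchronicity of 0.87 at the transition state of the endo ortho path. The two forming bonds have made 43% of their change in bond order on average at the transition state of the endo ortho path, and the transition state of the endo ortho path is central.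

Back in the meta pairing, the endo form comes to lengths of 2.06 Å for C6-C3 and 2.08 Å for C1-O2 at the transition state of the endo meta path and a synchronicity of 0.83 at the transition state of the endo meta path. The two forming bonds have made 39% of their change in bond order on average at the transition state of the endo meta path, and the transition state of the endo meta path is early.

In the exo form of the ortho pairing the saddle point has lengths of 2.08 Å for C1-C3 and 2.03 Å for C6-O2 at the transition state of the exo ortho path and a synchronicity of 0.90 at the transition state of the exo ortho path. The two forming bonds have made 42% of their change in bond order on average at the transition state of the exo ortho path, and the transition state of the exo ortho path is central.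

On the product side, in rising order of the reaction energy in electronic energy between the separate, relaxed molecules of the two sides at ωB97M-V/def2-TZVP//B3LYP-D3(BJ)/def2-SVP in the gas phase: the exo meta path, -31.0 kcal/mol, and the endo meta path, -30.3 kcal/mol, about the same; the exo ortho path, -28.3 kcal/mol, and the endo ortho path, -27.6 kcal/mol, about the same.

Does the reaction energy go along with the barrier here?

Among the four paths, in three of the four pairs that differ in both, the lower barrier in electronic energy above the separated molecules at ωB97M-V/def2-TZVP//B3LYP-D3(BJ)/def2-SVP in the gas phase goes with the lower reaction energy between the separate, relaxed molecules of the two sides, in the other one with the higher; in two further pairs the barrier differs though the reaction energy does not.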